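Which bonds change, between which atoms, and what stands at each of those atoms in `CS[C@H]1C[C@@H:4]2[CH:1]=[N:5][C@@:9]1(c1ccccc1)[N:2]=[N:7]2>>CS[C@H]1C[CH:4]=[CH:1][N:5]=[C:9]1c1ccccc1.[N:7]#[N:2]`?

As drawn, from left to right, this step is a retro-Diels-Alder loss of dinitrogen from the bicyclic adduct of an azine and an alkene.

A phenyl group sits on C9, and the ring carbon next to C9 bears the methylthio group and one hydrogen. C9 is a bridgehead of the reactant and carries no hydrogen; its four neighbours are the phenyl group, N2, N5 and that sulfur-bearing carbon. C4 is the other bridgehead and bears one hydrogen. Three bridges of two atoms each join C4 to C9. One is N7 and N2, linked by a double bond. One is C1 and N5, also linked by a double bond, with one hydrogen on C1. The third is a methylene carbon, bonded to C4, and the sulfur-bearing carbon, bonded to C9. Any two bridges make a six-membered ring with C4 and C9.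

Two bonds break, C9-N2 and N7-C4, and these are the single bonds that tie the bridge of two nitrogens to the bridgeheads. N2-N7 rises to a triple bond, which makes the small product dinitrogen. In the remaining chain of atoms, C9-N5 rises to a double bond, C1-N5 drops to a single bond, and C4-C1 rises to a double bond. The methylene carbon and the sulfur-bearing carbon take part in none of these changes.

New in the organic product is a single six-membered ring with N5 as its one nitrogen, and two double bonds in that ring, linked through N5. C9 now bears the phenyl group and no hydrogen; C4 and C1 each bear one hydrogen. C4 and C9 carry stereo marks in the reactant and none in the product, and the sulfur-bearing carbon keeps its mark.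

In this class one molecule passes through the saddle point; level, geometries and harmonic frequencies: B3LYP-D3(BJ)/def2-SVP; an ideal gas, 298.15 K, 1 atm; barriers count from the reactant at its lowest located minimum.

From electronic to Gibbs free energy a barrier adds three changes: zero-point energy, thermal enthalpy, and entropy times minus the temperature.

A correction of -2.0 kcal/mol leads from 9.5 kcal/mol in electronic energy to 7.5 kcal/mol in free energy.

By itself the entropy term is -0.6 kcal/mol: on one molecule's way to the saddle point, translation and nearly all rotation stay as they were.

Over 214 counted reactions of the class: a median of -2.2 kcal/mol, -2.4 kcal/mol to -1.9 kcal/mol for four in five; here it lies inside that range.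

What to try on a further reaction of the class: take off 2.2 kcal/mol, allow a margin of 0.3 kcal/mol; at least four cases in five stayed inside that.

Here: 7.3 kcal/mol with the median correction, 7.5 kcal/mol by the calculation: 0.2 kcal/mol apart, inside the margin.

How often such an estimate holds was counted on some computed cases of the class; for further cases it may hold less often.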